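One bond has to be made and one broken in `CC(C)[C:8]([S:4][CH2:6][CH:3]=[CH2:7])=[CH2:2]>>CC(C)[C:8](=[S:4])[CH2:2][CH2:7][CH:3]=[CH2:6]`: C2-C7 forms and S4-C6 breaks. The reactant is best read outward from its sulfur. S4 has two carbon neighbours: C8, a vinylic carbon that bears the isopropyl group and is double-bonded to the terminal methylene C2, and C6, the methylene of an allyl group that runs on to C3 and then to the terminal methylene C7. Two carbon-carbon double bonds therefore stand in the reactant, C2-C8 and C3-C7, and the two carbons that have to meet, C2 and C7, are their terminal methylenes. Counting along the chain from C2 gives C8, S4, C6, C3 and C7, so six atoms link these two ends, and the S4-C6 bond is the middle link of that chain. The valences at the four inner atoms then have to be settled. C8-S4 rises to a double bond and C2-C8 drops to a single bond. At the other end of the chain, C6-C3 rises to a double bond and C3-C7 drops to a single bond. The product is a thioketone: C8 bears the isopropyl group, the double-bonded sulfur S4 and a four-carbon chain C2, C7, C3, C6 that ends in a terminal alkene. The allyl group is thus bound through C6 in the reactant and through C7 in the product. S4 is bonded to two carbons in the reactant and to one in the product. The hydrogens stay on their carbons: C2, C6 and C7 are methylene carbons in both drawn structures, and C3 keeps its single hydrogen. All six bond changes belong to the same step, and at its transition state the reacting atoms C2, C8, S4, C6, C3 and C7 form a ring of six atoms, a chair. How high does that saddle point stand?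

No structure was relaxed in a solvent: each number there rests on single points at the gas-phase geometries and is set against the gas phase; energies are electronic, at B3LYP-D3(BJ)/def2-SVP, the barrier counted from the minimum at the reactant end of the path; 0.5 kcal/mol or less counts as about the same. The rearrangement of the allyl group from S4 to C2 comes out in the calculation with a barrier of 18.0 kcal/mol in the gas phase. In acetonitrile the conductor-like model lowers the barrier by 0.9 kcal/mol and SMD lowers it by 1.0 kcal/mol. In toluene the conductor-like model lowers the barrier by 0.4 kcal/mol and SMD lowers it by 0.6 kcal/mol: the first counts as about the same as in the gas phase. Acetonitrile and toluene leave the barrier about where the other does, 0.5 kcal/mol apart, both in the conductor-like model. Charges are IAO charges. The labelled atoms are C2, C8, S4, C6, C3 and C7 as drawn: C2-C7 forms, S4-C6 breaks, C8-S4 and C6-C3 each rise to a double bond, and C2-C8 and C3-C7 each drop to a single bond. The labelled atoms bear 0.12 e less charge, whatever its sign, at the transition state than at the reactant end of the path. Of every 100 steps computed alike whose labelled atoms bear over 0.10 e less charge, signs aside, at the transition state, acetonitrile in the conductor-like model lowers the barrier in 31, leaves it about the same in 36 and raises it in 33: this step is one of the 31 with the lower barrier; in SMD acetonitrile lowers this step's barrier.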